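I take the drawing as it stands: `CC/[CH:4]=[N+:3](\C)[CH2-:5].C/[CH:6]=[CH:1]\CC#N>>CC[C@@H:4]1[N:3](C)[CH2:5][C@H:6](C)[C@@H:1]1CC#N`. The forecaster thought of the alkene at once. The forecaster reasoned that one methylene stood between the cyano group and the double bond, so the alkene should be essentially unactivated.

The step drawn here, read from left to right, is a 1,3-dipolar cycloaddition of an azomethine ylide to an alkene. Partner A is `[CH2-:5]/[N+:3](C)=[CH:4]/CC`, which bears N3, C4 and C5, and partner B is `C/[CH:6]=[CH:1]\CC#N`, which bears C1 and C6.

Now I read the atoms, one at a time. N3 carries the formal positive charge and C5 the formal negative one. C5 is a methylene end. C4 carries the ethyl group. On the alkene, C6 carries the methyl group and C1 the cyanomethyl arm. Two bonds form: C4-C1 and C5-C6. C4-N3 drops to a single bond, and C1-C6 drops to a single bond. A ring of five atoms closes, with N3 in it. That much I can take from the drawing.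

What would the forecaster make of this? The forecaster reasoned that an unactivated double bond would gain little in the transition state. The forecaster concluded that the barrier would be higher than for an alkene with a directly attached withdrawing group. The forecaster judged that the same alkene would put the transition state near the middle of the path. Then the two ends. The forecaster pictured C5 as a strongly nucleophilic, carbanion-like end. With only a small methyl group on C6, C5-C6 should be the bond further along. The forecaster judged C4 the more electrophilic end. With the ethyl group there and the cyanomethyl arm on C1, C4-C1 should trail and be noticeably longer.

I leave the reasoning there and go to the calculation, starting with the geometry of the saddle point. The optimised structure has a C5-C6 distance of 2.45 Å at the transition state. The forecast of 2.15 Å for C5-C6 came out 0.30 Å too short. On the ethyl side I read a C4-C1 distance of 2.59 Å. The forecast of 2.35 Å for C4-C1 came out 0.24 Å too short. For scale, I set the end of the path beside these: it has a C5-C6 distance of 1.56 Å at the product end of the path and a C4-C1 distance of 1.57 Å.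

Now I turn from distances to electrons. The charges are IAO charges and the bond orders are of Wiberg's kind, in the IAO basis, at B3LYP-D3(BJ)/def2-SVP. The two new bonds stand at a bond order of 0.21 for C4-C1 at the transition state and a bond order of 0.25 for C5-C6. Next I check the bonds already there. The saddle point carries a bond order of 1.34 for C4-N3, a bond order of 1.32 for C5-N3 and a bond order of 1.65 for C1-C6. I put the new bonds on a common scale. C4-C1 has made 19% of its change in bond order, and C5-C6 has made 22% of its change in bond order. The two forming bonds have made 20% of their change in bond order on average. The blind forecast that the transition state would be central does not hold: the transition state is early.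

Does charge move between the partners? It does. Partner A has given up 0.15 e of charge at the transition state, and partner B has taken up 0.15 e of charge at the transition state.

Energies come next, and I fix the convention first: the level is ωB97M-V/def2-TZVP//B3LYP-D3(BJ)/def2-SVP in the gas phase, the energies are given in free energy (low modes after Grimme, 1 M) and a barrier is counted from the separated molecules, unless something else is named. I begin with the frontier orbitals. Partner A offers the HOMO of partner A at -4.0 eV at B3LYP-D3(BJ)/def2-SVP, and partner B offers the LUMO of partner B at -0.2 eV at B3LYP-D3(BJ)/def2-SVP. The gap from the HOMO of partner B to the LUMO of partner A at B3LYP-D3(BJ)/def2-SVP, 7.4 eV, is larger than the gap from the HOMO of partner A to the LUMO of partner B at B3LYP-D3(BJ)/def2-SVP, 3.8 eV.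

Two energies remain. For the whole step I take a reaction energy of -58.3 kcal/mol at ωB97M-V/def2-TZVP//B3LYP-D3(BJ)/def2-SVP in the gas phase, in free energy (low modes after Grimme, 1 M), between the separate, relaxed molecules of the two sides. The last question is how high the climb is. The calculation gives a 10.1 kcal/mol barrier at ωB97M-V/def2-TZVP//B3LYP-D3(BJ)/def2-SVP in the gas phase, in free energy (low modes after Grimme, 1 M), above the separated molecules. The blind forecast of 25.0 kcal/mol for the barrier in free energy (low modes after Grimme, 1 M) above the separated molecules at ωB97M-V/def2-TZVP//B3LYP-D3(BJ)/def2-SVP in the gas phase came out 14.9 kcal/mol too high.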